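`C[C@]1([N+](=O)[O-])C[C@H:8]2[CH:1]=[CH:4][C@@H:5]1[C:2](=O)[O:3]2`

Start with the drawing: one ring carbon next to C5 carries a methyl and a nitro group, and a methylene sits next to C8, in `C[C@]1([N+](=O)[O-])C[C@H:8]2[CH:1]=[CH:4][C@@H:5]1[C:2](=O)[O:3]2>>O=[C:2]=[O:3].C[C@]1([N+](=O)[O-])C[CH:8]=[CH:1][CH:4]=[CH:5]1`. As drawn, from left to right, this step is a retro-Diels-Alder loss of carbon dioxide from the bicyclic adduct of a 2-pyrone and an alkene. The left side is one molecule, a bicyclic lactone with C5 and C8 as its bridgeheads. Three bridges join them. The lactone bridge runs from C5 through the carbonyl carbon C2 and the ring oxygen O3 to C8. The alkene bridge runs from C5 through C4 and C1 to C8. The third bridge is the substituted carbon plus the methylene. The right side is two molecules. One is carbon dioxide, which holds C2, O3 and the former carbonyl oxygen. The other is a cyclohexadiene, a six-membered carbon ring with two double bonds. Two bonds break: C5-C2 and C8-O3. No two atoms that are apart on the left are bonded on the right. The drawn bond orders change as well: C5-C4 rises to a double bond, C1-C8 rises to a double bond, O3-C2 rises to a double bond, and C4-C1 drops to a single bond. The diene on the right reads C8, C1, C4, C5 in a row, with C8 and C5 as its ends. C5 and C8 are stereocentres on the left and alkene carbons on the right. Geometries, harmonic frequencies and energies are all computed at B3LYP-D3(BJ)/def2-SVP in the gas phase; in this class one molecule becomes two; both reaction energies are taken between the separate, relaxed molecules of the two sides, the reactant side's energy being taken off the product side's; free energies are for ideal gases at 298.15 K, each species at 1 atm. For this step the calculation gives a reaction energy of -4.2 kcal/mol in electronic energy and of -19.6 kcal/mol in free energy: its correction is -15.4 kcal/mol. By itself the entropy term is -13.0 kcal/mol: each of the two products has translation and rotation of its own, where the one reactant had a single share; zero-point energy and thermal enthalpy make up the other -2.4 kcal/mol of the correction. Taking every class together, over 8,144 computed steps in which one molecule becomes two, none larger than 24 non-hydrogen atoms, the correction has a median of -15.1 kcal/mol, and four in five lie between -17.1 kcal/mol and -13.3 kcal/mol; so a step of no known class is estimated by its electronic reaction energy less 15.1 kcal/mol, with 2.0 kcal/mol as the margin. That margin comes from the steps counted, most of which lose a small molecule, and does not hold for every class: many steps that split a molecule take off about 18 kcal/mol. Set apart as this class, 384 counted steps show a median correction of -15.2 kcal/mol, with -15.6 kcal/mol to -14.8 kcal/mol for four in five; this step's own correction lies inside that range. On a further step of the class the estimate of the reaction energy in free energy is its electronic reaction energy less 15.2 kcal/mol, give or take 0.4 kcal/mol, as far as that range reaches from the median; both margins are on the correction between the two kinds of energy, neither on the level's own error. The coarser rule, worked on this step, gives -19.3 kcal/mol where the calculation has -19.6 kcal/mol: 0.3 kcal/mol apart, inside the coarser rule's margin of 2.0 kcal/mol. With the class's median instead, -4.2 kcal/mol less 15.2 kcal/mol makes -19.4 kcal/mol, 0.2 kcal/mol away from the computed -19.6 kcal/mol, inside the class's margin of 0.4 kcal/mol; here the class's rule comes nearer.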